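`[cH:1]1[cH:9][n:8][n:11][cH:10][n:3]1.[CH2:6]=[CH2:7]>>[CH:1]1=[N:3][C@@H:10]2[N:11]=[N:8][C@H:9]1[CH2:6][CH2:7]2`

`[cH:1]1[cH:9][n:8][n:11][cH:10][n:3]1.O=[N+]([O-])[CH:7]=[CH2:6]>>O=[N+]([O-])[C@H:7]1[C@@H:10]2[N:11]=[N:8][C@@H:9]([CH:1]=[N:3]2)[CH2:6]1`

Taken from left to right as drawn, each of the two reactions is a Diels-Alder reaction of an azine with an alkene or allene.

The single change between the two structures stands on C7: a hydrogen atom in the hydrogen member, a nitro group in the nitro member. The left-hand side of each reaction holds two molecules: a six-membered ring of three carbon and three nitrogen atoms, running C1, C9, N8, N11, C10, N3, and an alkene with the double bond C6-C7. The right-hand side holds one bicyclic molecule. C9-C6 and C10-C7 are the new bonds, and they make C9 and C10 the two bridgeheads, linked by three two-atom bridges: N8-N11, C1-N3 and C6-C7. No bond between two atoms is gone. C6-C7 drops to a single bond, as do C9-N8, N11-C10, C1-C9 and C10-N3, whereas N8-N11 and C1-N3 each rise to a double bond. The nitro group stands on C7 on both sides of its reaction, directly on an atom whose bonds change; on the right-hand side, C7 is bonded to the bridgehead C10.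

The four numbers rest on the structures optimised at B3LYP-D3(BJ)/def2-SVP, on which the harmonic frequencies are computed at the same level; a reaction energy is, for both members, the difference between the separate, relaxed molecules of the two sides, left-hand side subtracted from right-hand side; which member has the lower, that is the more negative, reaction energy is said only for differences above 1.0 kcal/mol; the level B3LYP-D3(BJ)/def2-SVP and the gas phase are common to the four reaction energies; the conditions behind a free energy are an ideal gas at 1 atm for each molecule, and 298.15 K; a product that is one molecule has less free motion than the two reactants had, and only the free energy counts that loss of entropy.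

Taken in electronic energy, the reaction energy is -18.0 kcal/mol in the hydrogen member's case and -16.1 kcal/mol in the nitro member's; the two differ by 1.9 kcal/mol, with the hydrogen member the lower.

In free energy the reaction energy of the hydrogen member is -1.0 kcal/mol and that of the nitro member 1.8 kcal/mol; the hydrogen member's reaction energy is the lower of the two, by 2.8 kcal/mol.

The difference, the nitro member's reaction energy less the hydrogen member's, is itself a reaction energy: that of a formal exchange, the nitro member's reaction run forwards and the hydrogen member's run backwards.

The hydrogen member's reaction energy shifts by +17.0 kcal/mol between electronic energy and free energy; the nitro member's shifts by +17.9 kcal/mol; the difference between the two changes by 0.9 kcal/mol, from +1.9 kcal/mol to +2.8 kcal/mol.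

In this class, where 319 pairs of 277 reactions are counted, 0.6 kcal/mol is the median size of a difference's change, 18.9 kcal/mol that of a reaction energy's shift; in eight pairs out of ten the change is 1.1 kcal/mol or less; 233 pairs can be ranked in electronic energy, and in free energy the ranking is unchanged in 213, reversed in none and lost, as too close, in 20; the pairs counted for the class include this pair.

Given a further pair from this class, no correction is applied: the difference in electronic energy is taken over in free energy, and eight times out of ten that misses by 1.1 kcal/mol or less; of the 233 ranked pairs the ranking survives in 213; one reaction energy alone shifts by 18.9 kcal/mol in the median, at least double the 0.6 kcal/mol of a difference; the 1.1 kcal/mol reflects how the differences scatter, not how accurate the harmonic treatment is.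

Carried over unchanged, this pair's difference would be off by 0.9 kcal/mol, within the 1.1 kcal/mol allowed; and the hydrogen member keeps the lower reaction energy from electronic energy to free energy.

How often such an estimate holds was counted on some computed cases of the class; for further cases it may hold less often.

For steps of this kind the more reliable ωB97M-V/def2-TZVP puts the electronic reaction energy about 4 kcal/mol lower than B3LYP-D3(BJ)/def2-SVP does, which would make it about -22 kcal/mol for the hydrogen member and about -20 kcal/mol for the nitro member. In free energy that makes about -2 kcal/mol for the nitro member, which is downhill, not uphill.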